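What happens in `[H]/N=[C:2](/[C:1](C)=[C:8](C)C)[NH:7]C>>C[C:1]([C:8](C)(C)[NH:7]C)=[C:2]=N`, and how high is the barrier of that step?

Begin with what sits where. C2 is the central carbon of an amidine: it bears N7, an imine nitrogen with one hydrogen on it, and C1. N7 bears a hydrogen and a methyl group. C1 bears a methyl group and is double-bonded to C8, and C8 bears two methyl groups, which leaves that carbon-carbon double bond with four carbon substituents and no hydrogen. Steps of two public data sets, computed anew, with the same pattern of forming, breaking and order-changing bonds between the same elements make up its class.

Now the changes. The reacting atoms are N7, C2, C1 and C8. N7 is bonded to C2 on the left of the arrow and to C8 on the right, so the N7-C2 bond breaks and the N7-C8 bond forms. The C1-C8 bond drops to a single bond. The C2-C1 bond rises to a double bond. Count the hydrogens on the two nitrogens: N7 has one on both sides of the arrow, and so does the imine nitrogen, so no hydrogen changes its atom in this step. The methyl groups stay on their atoms, and the double bond from C2 to the imine nitrogen stays as well. At the saddle point N7, C2, C1 and C8 form a ring of four atoms. The product is a ketenimine that carries an amine: C2 now bears two double bonds, one to C1 and one to the imine nitrogen. C8 now bears N7, its two methyl groups and C1, all through single bonds.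

Electronic energies in the gas phase, barriers from the minimum at the reactant end of the path; both levels on geometries from B3LYP-D3(BJ)/def2-SVP. The barrier of this step: 59.5 kcal/mol at M06-2X/def2-TZVP; 58.5 kcal/mol at ωB97M-V/def2-TZVP; the move, -1.0 kcal/mol. For that change the class's median is -1.5 kcal/mol over 181 steps computed alike; eight of ten lie between -2.2 kcal/mol and -0.9 kcal/mol; this step lies inside that span. For a next step of this class computed alike: add the class's median to the barrier at M06-2X/def2-TZVP and allow for 0.7 kcal/mol: in eight of ten or more of these steps the sum lay that near the barrier at ωB97M-V/def2-TZVP. On this step itself 59.5 kcal/mol with the median added gives 58.0 kcal/mol, 0.5 kcal/mol from the 58.5 kcal/mol at ωB97M-V/def2-TZVP: within that allowance; without the median added the miss is 1.0 kcal/mol; this step is itself among the 181 steps counted.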